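I read the drawing first: `C[CH2:8]C.[H]/N=C(\N)[C:5]1(O)[O:2][CH2:6]1>>[H]/N=C(\N)[C:5](O)=[O:2].C[CH:8](C)[CH3:6]`. C5 carries a hydroxy group and the carbon with the two nitrogens. C6 is a bare methylene end. The second molecule on the left is a three-membered ring of two carbons and one oxygen. C8 is the middle carbon of the three-carbon chain, and H8 sits on it.

Now I go through the bonds one at a time. C8-H8 breaks. C6-H8 forms. C8-C6 forms, so C6 ends up as a methyl group on C8. C6-C5 breaks and C6-O2 breaks, so the ring is gone. C5-O2 rises to a double bond. That makes two bonds formed and three broken. I commit to that reading and move on.

I take all of this as one step with one saddle point. How high is it? How far does the number differ from level to level? Does the reaction energy differ as well?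

I fix the ground. The saddle point and the minima on both sides were optimised at B3LYP-D3(BJ)/def2-SVP in the gas phase. M06-2X/def2-TZVP and ωB97M-V/def2-TZVP are single points on those structures. Unless something else is named, an energy here is an electronic energy at B3LYP-D3(BJ)/def2-SVP in the gas phase, and a barrier is counted from the separated molecules.

I take the shifts now, one level at a time. Going from B3LYP-D3(BJ)/def2-SVP to M06-2X/def2-TZVP//B3LYP-D3(BJ)/def2-SVP, in electronic energy in the gas phase, raises the barrier, counted from the separated molecules, by 2.4 kcal/mol. Next, going from B3LYP-D3(BJ)/def2-SVP to ωB97M-V/def2-TZVP//B3LYP-D3(BJ)/def2-SVP, in electronic energy in the gas phase, moves the barrier, counted from the separated molecules, by 0.8 kcal/mol, which counts as about the same.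

Now the barriers themselves, in the same order. Keeping the structures of the saddle point and of the minima on both sides as B3LYP-D3(BJ)/def2-SVP gave them, the barrier in electronic energy above the separated molecules in the gas phase is 62.7 kcal/mol at B3LYP-D3(BJ)/def2-SVP, 65.2 kcal/mol at M06-2X/def2-TZVP and 63.6 kcal/mol at ωB97M-V/def2-TZVP.

I turn to the two ends of the step, the separated products against the separated reactants. What does each level give for them? For the level of the structures, the calculation has a -42.3 kcal/mol reaction energy in electronic energy between the separate, relaxed molecules of the two sides at B3LYP-D3(BJ)/def2-SVP in the gas phase. The first single point comes out at a -36.4 kcal/mol reaction energy in electronic energy between the separate, relaxed molecules of the two sides at M06-2X/def2-TZVP//B3LYP-D3(BJ)/def2-SVP in the gas phase. The second comes out at a -39.1 kcal/mol reaction energy in electronic energy between the separate, relaxed molecules of the two sides at ωB97M-V/def2-TZVP//B3LYP-D3(BJ)/def2-SVP in the gas phase.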